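`COC(=O)[C:3]1=[CH:7][CH:6]=[CH:8][CH2:4][S:1]1>>COC(=O)[C:3](/[CH:7]=[CH:6]\[CH:8]=[CH2:4])=[S:1]`

`C1COC([C:3]2=[CH:7][CH:6]=[CH:8][CH2:4][S:1]2)O1>>C1COC([C:3](=[S:1])/[CH:7]=[CH:6]\[CH:8]=[CH2:4])O1`

The two reactions shown share their class: either one, taken from left to right as drawn, is a six-electron ring opening of a 2H-thiopyran, in which the bond from sulfur to the saturated ring carbon breaks, to an open-chain thiocarbonyl compound with a cis middle double bond.

The single change between the two structures is the group on C3: a methoxycarbonyl group in the methoxycarbonyl member, a 1,3-dioxolan-2-yl group in the 1,3-dioxolan-2-yl member. The left-hand side of each reaction is a six-membered ring of one sulfur atom and five carbon atoms. In this ring, S1 links C3 to the saturated methylene carbon C4, and the double bonds are C3-C7 and C6-C8. The right-hand side of each reaction is an open chain that runs from C3 through C7, C6 and C8 to a methylene end at C4, with S1 bonded to C3 alone. In both members the S1-C4 bond breaks. S1-C3, C6-C7 and C4-C8 each rise to a double bond, while C3-C7 and C6-C8 each drop to a single bond. The varied group sits directly on C3 on both sides, an atom whose bonds change. On the left-hand side, C3 is the ring carbon between S1 and C7; on the right-hand side, it is the thiocarbonyl carbon. The atom of the group bonded to C3 is the carbonyl carbon in the methoxycarbonyl member and the ring carbon between the two oxygen atoms in the 1,3-dioxolan-2-yl member.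

A difference of 1.0 kcal/mol or less is too close to call; above that, the lower reaction energy is the more negative or less positive one; the reaction energies compared come from the single level B3LYP-D3(BJ)/def2-SVP, for the gas phase; both reaction energies are defined alike: the difference between the reactant and the product, each at its lowest located minimum, with the left-hand side subtracted; the four numbers rest on the structures optimised at B3LYP-D3(BJ)/def2-SVP, on which the harmonic frequencies are computed at the same level; the conditions behind a free energy are an ideal gas at 1 atm for each molecule, and 298.15 K.

The methoxycarbonyl member has a reaction energy of 19.2 kcal/mol in electronic energy, the 1,3-dioxolan-2-yl member one of 16.2 kcal/mol: the 1,3-dioxolan-2-yl member is lower in reaction energy by 3.0 kcal/mol.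

The reaction energies in free energy are 16.5 kcal/mol (the methoxycarbonyl member) and 13.2 kcal/mol (the 1,3-dioxolan-2-yl member): the 1,3-dioxolan-2-yl member is lower in reaction energy by 3.3 kcal/mol.

The 1,3-dioxolan-2-yl member's reaction energy less the methoxycarbonyl member's equals the energy of an exchange on paper, in which the 1,3-dioxolan-2-yl member's reaction runs forwards and the methoxycarbonyl member's backwards.

The methoxycarbonyl member's reaction energy shifts by -2.7 kcal/mol between electronic energy and free energy; the 1,3-dioxolan-2-yl member's shifts by -3.0 kcal/mol; the difference was -3.0 kcal/mol and becomes -3.3 kcal/mol: a change of 0.3 kcal/mol.

The count for this class covers 222 pairs built from 205 reactions: this change of the kind of energy shifts a reaction energy by 2.8 kcal/mol and the difference within a pair by 0.3 kcal/mol, median sizes; in eight pairs out of ten the difference changes by at most 0.6 kcal/mol; a lower member is named in electronic energy in 181 pairs; in free energy that member stays lower in 171, gives way in none, and the call is too close in 10; this pair was itself counted.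

Looking ahead to the next pair of this class, no correction is applied: the difference in electronic energy is taken over in free energy, and eight times out of ten that misses by 0.6 kcal/mol or less; in 171 of the 181 ranked pairs the lower member stays the same; for a single reaction energy the median shift is 2.8 kcal/mol, two times the difference's 0.3 kcal/mol or more; what is measured is the change of the kind of energy, not the error of the harmonic treatment.

This pair's own difference changes by 0.3 kcal/mol between the two settings, within the rule's 0.6 kcal/mol; the ranking is the same both times: the 1,3-dioxolan-2-yl member lies lower in electronic energy and in free energy.

How often such an estimate holds was counted on some computed cases of the class; for further cases it may hold less often.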